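`CC(C)(C)OC(=O)N1C[C@@H:2](C)[N:3]([C:5]([NH:1][c:7]2ccc(C(F)(F)F)cc2)=[O:4])[CH2:6]C1`

The carbonyl carbon C5 carries the oxygen O4 and N1, which bears a hydrogen and a phenyl ring with a para trifluoromethyl group. N3 carries C5 and the ring carbons C2, which holds a methyl group, and C6, a plain methylene; both ring carbons belong to a piperazine ring whose far nitrogen holds a tert-butoxycarbonyl group. The molecule is `CC(C)(C)OC(=O)N1C[C@@H:2](C)[N:3]([C:5]([NH:1][c:7]2ccc(C(F)(F)F)cc2)=[O:4])[CH2:6]C1`. The moving part is the bond C5-N3, with the ring on N3 turning against the carbonyl group. What happens here is a turn around the carbon-nitrogen bond in a urea. The path joins a first minimum and a second minimum through a transition state. The origin of geometries and energies is OrbMol v2 (a neural network potential).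

A blind forecast preceded the calculation; it saw the drawing, the kind of step and a note on the starting form, and no number. The forecaster reasoned that the lone pair on N3 fed the carbonyl, giving C5-N3 partial double-bond character, and that turning the bond broke this overlap and let N3 pyramidalise at the saddle. In a urea this donation was shared with N1, which argued for a barrier lower than in a simple amide, but the aryl ring with its electron-withdrawing trifluoromethyl group drew the lone pair of N1 away, leaving C5 more dependent on N3 and pushing the barrier up slightly. The alkyl arms of the ring at N3 already crowded the planar form, and the forecaster judged that the twist relieved part of this. For the end states, the forecaster placed the methyl on C2 axial in the chair in both rotamers, which left only the small hydrogen on C2 near the urea plane and made the difference slight. Putting the branched C2 beside the hydrogen on N1 looked a little more crowded than putting it beside O4, and the forecaster committed to a small positive value. At the saddle the forecaster expected C5-N3 to lose its double-bond character and stretch to almost a single-bond length.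

OrbMol v2 approximates ωB97M-V with def2-TZVPD. The calculation then answers each part of the forecast in turn, energy before geometry. Values are gas-phase electronic energy, counted from the starting form. The calculation locates a saddle point 8.3 kcal/mol above the start. One starting conformer stands behind the barrier. The guess of 10.5 kcal/mol for the barrier proved 2.2 kcal/mol too high. The same profile contains a return barrier of 10.4 kcal/mol. The second minimum sits 2.1 kcal/mol below the first. The guess for end minus start, 0.3 kcal/mol, came out 2.4 kcal/mol too high.

What happens to the bond C5-N3 on the way? In the first minimum C5-N3 is 1.38 Å, at the saddle point 1.43 Å, in the second minimum 1.38 Å. The forecast of 1.45 Å for the axis at the saddle point lay 0.02 Å too long. At the transition state the angle sum at N3 comes to about 335°; it is 352° in the first minimum and 353° in the second minimum. The ring carbons are tracked by torsions about the same bond. The torsion O4-C5-N3-C6 goes from about 170° in the first minimum to 63° at the saddle point and to about -5° in the second minimum. The dihedral angle O4-C5-N3-C2 reads -65° in the transition structure, against about 20° in the first minimum and about -150° in the second minimum. C2 and C6 trade places: C2 is on the side of O4 in the first minimum, C6 in the second minimum. At the saddle point both groups on N3 lean toward O4, one on each face of the carbonyl plane. The carbonyl group and N1 complete the picture. C5-O4 is 1.22 Å in the first minimum, 1.21 Å at the saddle and 1.22 Å in the second minimum. At the saddle point C5-N1 measures 1.37 Å; it is 1.39 Å in the first minimum and 1.38 Å in the second minimum. The twist about C5-N1 (zero when flat) moves from about 5° through about 0° at the saddle to about 5°. The answer closes with the scope of the search. Only one of the two ways over the top was computed.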